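`[H]/N=C(\C[CH:6]=[CH2:5])[CH:3]=[C:9]=O`

A ketene and a terminal alkene hang on one imine carbon, whose nitrogen bears a hydrogen: the ketene through C3, the alkene through a methylene group on C6. The reaction as drawn is `[H]/N=C(\C[CH:6]=[CH2:5])[CH:3]=[C:9]=O>>[H]/N=C1\C[CH:6]2[C:9](=O)[CH:3]1[CH2:5]2`. Two carbon-carbon bonds form and two carbon-carbon double bonds become single bonds: this pattern the step shares with the other members of its class, steps that start from one molecule, all from a public data set, all recomputed alike. Membership goes by the changing bonds and by which of them share an atom, not by what else the molecule bears; the largest member has 9 non-hydrogen atoms.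

Which atoms does each group offer? The ketene is C3 and C9: C3 bears one hydrogen and the imine carbon, and C9 bears the oxygen. The alkene is C6 and C5: C6 bears one hydrogen and the methylene group, and C5 is a terminal methylene end with two hydrogens.

Which ends are joined? C3-C5 forms between the hydrogen-bearing ketene carbon and the terminal alkene carbon, and C6-C9 forms between the substituted alkene carbon and the oxygen-bearing ketene carbon. C3-C9 drops to a single bond, and C6-C5 drops to a single bond.

What is new in the product? It is a bridged bicyclic ketone with a four-membered ring of C3, C5, C6 and C9, and C9 is now its carbonyl carbon. C3 and C6 are the bridgeheads, each bearing one hydrogen and three ring carbons, and C5 is a methylene bridge between them.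

On geometries from B3LYP-D3(BJ)/def2-SVP throughout: electronic energies in the gas phase, with barriers from the minimum at the reactant end of the path. From B3LYP-D3(BJ)/def2-SVP to ωB97M-V/def2-TZVP this step's barrier goes from 30.5 kcal/mol to 33.2 kcal/mol: by +2.7 kcal/mol. The class's own record, 53 steps computed alike: a median move of +0.1 kcal/mol, eight of ten from -5.1 kcal/mol to +2.6 kcal/mol: this step lies over the upper end of that span. A small median move, +0.1 kcal/mol: the allowance is what to mind; take the barrier at B3LYP-D3(BJ)/def2-SVP of a next step computed alike and add the median of its class; the barrier at ωB97M-V/def2-TZVP should lie within 5.2 kcal/mol of that: in the class itself that held for eight of ten or more of the steps. This step's own barriers, 30.5 kcal/mol at B3LYP-D3(BJ)/def2-SVP and 33.2 kcal/mol at ωB97M-V/def2-TZVP, differ by 2.7 kcal/mol; the sum with the median, 30.6 kcal/mol, is 2.6 kcal/mol off, within the allowance; that allowance is the span's longer side from the median: a step can lie beyond the end nearer the median and within the allowance. This step belongs to the 53 steps counted.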